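`COc1ccc([C:1](C[S@+]([O-])c2nnc(C)s2)=[O:7])cc1.[IrH+:6]1<-2<-3<-4<-5(<-[c]6(C)[c]5([c]2(C)[c-]3(C)[c]64C)C)<-[NH:4](C)CC[O:3]1`

The organic partner is an aryl ketone, and nothing ties it to Ir6 by a bond. Its carbonyl carbon C1 carries O7, a para-methoxyphenyl ring and a methylene, and that methylene leads to a sulfinyl group on a methylthiadiazole ring. Here is the step: `COc1ccc([C:1](C[S@+]([O-])c2nnc(C)s2)=[O:7])cc1.[IrH+:6]1<-2<-3<-4<-5(<-[c]6(C)[c]5([c]2(C)[c-]3(C)[c]64C)C)<-[NH:4](C)CC[O:3]1>>COc1ccc([C@H:1](C[S@+]([O-])c2nnc(C)s2)[OH:7])cc1.[Ir+:6]1<-2<-3<-4<-5(<-[c]6([c]5([c-]4([c]3([c]62C)C)C)C)C)[N:4](CC[O:3]1)C`. OrbMol v2 (a neural network potential) supplied both energies and geometries. At the start and at the end the two molecules make up one complex. What happens here is the reduction of a carbonyl group by an iridium hydride and the amine bound beside it. In the starting complex Ir6 holds pentamethylcyclopentadienyl and an amino alkoxide. Ir6 also holds the hydride H6, while N4 holds H4 and a methyl group, and an ethylene chain from N4 to O3 closes a ring through the metal. The whole is neutral, as the charges drawn on the metal and on its ring cancel. By the drawing, C1-H6 and O7-H4 form, and Ir6-H6 and N4-H4 break.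

The forecaster had the structures, the type of step, the method and a remark on the start, but no number. The forecaster pictured a concerted outer-sphere delivery, with H6 passing to C1 as H4 passed to O7 and the ketone staying off the metal. It took the strongly donating pentamethylcyclopentadienyl ring and the alkoxide O3 to make H6 quite hydridic, and it counted on O3 and the deprotonated N4 to donate into the vacant metal orbital of the unsaturated product. It assumed that O7 already held a hydrogen bond to N4-H4 in the starting minimum, which pre-organised the complex and pointed to a modest barrier. The para-methoxy group seemed to make C1 less electrophilic through conjugation, while the electron-withdrawing sulfinyl methylene partly offset that. For the energy change, it weighed the lost carbonyl pi bond, the lost aryl conjugation and the unsaturated metal against the new carbon-hydrogen and oxygen-hydrogen bonds, and it allowed the new hydroxyl a hydrogen bond to N4 or O3. It reasoned that those terms nearly cancelled, leaving a slightly downhill step. It pictured a hydride-led saddle, central to early, with H6 still far from C1 and its bond to Ir6 only modestly stretched.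

Now the calculated path, energies first. OrbMol v2 approximates ωB97M-V/def2-TZVPD, and a small network trained at that level on like steps corrected the electronic energies. The electronic energies hold no zero-point energy, and a hydrogen moves in this step. Numbers mean gas-phase electronic energy, counted from the first minimum. The step passes through a saddle point 15.9 kcal/mol above the start. The barrier starts from a single conformer and arrangement of the partners, and a lower one is not ruled out. The guess for the barrier, 9.0 kcal/mol, lay 6.9 kcal/mol too low. The second minimum sits 5.8 kcal/mol below the first. For the end minus the start the guess came to -1.0 kcal/mol, 4.8 kcal/mol too high.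

On to the geometry, following the hydride. The hydride still bridges metal and carbon at the saddle point, nearer to carbon, while the proton is on the move. Ir6-H6 is 1.61 Å in the first minimum and 1.95 Å at the saddle point. For Ir6-H6 at the saddle the forecast was 1.73 Å, 0.22 Å too short. At the saddle point C1-H6 is 1.21 Å, in the second minimum 1.10 Å. For C1-H6 in the transition state the forecast came to 1.55 Å, 0.34 Å too long. The angle Ir6-H6-C1 measures 156° at the transition state.

Then the proton. N4-H4 is 1.02 Å in the first minimum and 1.12 Å at the saddle point. In the second minimum O7-H4 measures 0.98 Å. No length is given for O7-H4 at the saddle, where the method is less sure.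

Last come the carbonyl and the ring around the metal. At the saddle point O7-C1 stands at 1.33 Å; it is 1.22 Å in the first minimum and 1.41 Å in the second minimum. Ir6-N4 moves from 2.16 Å in the first minimum to 2.11 Å in the transition state and to 1.97 Å in the second minimum. In the first minimum Ir6-O3 is 2.09 Å, at the saddle point 2.01 Å, in the second minimum 1.98 Å.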